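The groups on and next to the reacting atoms can be read from the reaction as drawn, `O=[C:2]=[CH:4]F.COC(=O)OC[CH:7]=[O:6]>>COC(=O)OC[C@H:7]1[C@H:4](F)[C:2](=O)[O:6]1`. As drawn, from left to right, this step is a [2+2] cycloaddition of a ketene with a carbonyl compound to a beta-lactone.

What does the ketene bring? In `O=[C:2]=[CH:4]F`, C2 is the central carbon, doubly bonded to C4 and to an oxygen atom that carries no label. C4 is the end carbon of the ketene, and it bears one fluorine atom and one hydrogen atom. C2 bears no atom beyond these two double-bond partners.

What does the aldehyde bring? In `COC(=O)OC[CH:7]=[O:6]`, C7 is doubly bonded to O6, and it bears one hydrogen atom and a methylene group. That methylene group is joined to an oxygen atom of a methyl carbonate group. The carbonate carbon has a double bond to its own oxygen and a single bond to a methoxy group. O6 carries nothing beyond its double bond to C7.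

Which bonds change? C4-C7 forms: this new bond joins the fluorine-bearing carbon of the ketene to the aldehyde carbon. C2-O6 forms: this new bond joins the central ketene carbon to the aldehyde oxygen. C4-C2 drops to a single bond, and C7-O6 drops to a single bond. Two bonds form, and none breaks. The double bond from C2 to its unlabelled oxygen stands on both sides of the arrow, and the carbonate group takes no part in these changes.

What is new in the product, `COC(=O)OC[C@@H:7]1[O:6][C:2](=O)[C@H:4]1F`? It holds a four-membered ring of C7, C4, C2 and O6. C2 is now the lactone carbonyl carbon, C4 bears the fluorine and a hydrogen, and C7 bears a hydrogen and the methylene group with its carbonate. Both C4 and C7 are stereocentres as drawn.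

Counted from the separated molecules; in this class two molecules meet at the saddle point; all at B3LYP-D3(BJ)/def2-SVP, geometries and harmonic frequencies too, as ideal gases at 298.15 K and 1 atm each. The Gibbs free energy of activation is the electronic barrier plus the changes in zero-point energy and thermal enthalpy, plus the entropy term, which is minus the temperature times the change in entropy. This reaction's barrier: 7.6 kcal/mol in electronic energy, 21.4 kcal/mol in free energy; the correction is +13.8 kcal/mol. Two molecules become one unit at the saddle point, so free motion turns into vibration: the entropy term alone comes to +12.7 kcal/mol. 380 reactions of the class are counted: their median correction is +14.2 kcal/mol, and four of five run from +13.6 kcal/mol to +15.1 kcal/mol; here it lies inside that range. A margin of 0.9 kcal/mol around the electronic barrier plus 14.2 kcal/mol took in at least four in five of these reactions: keep it for a further reaction. 7.6 kcal/mol plus 14.2 kcal/mol makes 21.8 kcal/mol; computed: 21.4 kcal/mol; the gap, 0.4 kcal/mol, lies inside the margin.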